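We have one bond to make and two to break in `C[Se@:6](=[O:4])[C@:9]1(Cc2ccccc2)CC[CH2:7]1>>C[Se:6][OH:4].c1ccc(C[C:9]2=[CH:7]CC2)cc1`: H7-O4 forms, while H7-C7 and C9-Se6 break. As drawn, from left to right, this step is a selenoxide syn elimination.

Let us read the left side of the board slowly. Se6 carries a methyl group, O4 and C9. C9 belongs to a four-membered ring and also carries a benzyl group. C7 is its neighbour in that ring, and C7 holds H7. On the right side, the former H7 stands on O4, and the selenium has left the ring. C7-C9 rises to a double bond, Se6-O4 drops to a single bond, and the four-membered ring stays in place.

The calculation locates the saddle point and the minima on both sides at B3LYP-D3(BJ)/def2-SVP, and we treat every other level as a single point on those geometries. So we have some open questions on the board. How high does this one saddle point stand? How far does that number differ from one level to another? And what separates the two sides of the equation at each level?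

Unless the sentence names something else, read every energy as electronic energy at B3LYP-D3(BJ)/def2-SVP in the gas phase and every barrier as measured from the reactant at its lowest located minimum.

We begin with the shifts, and the basis set is the one thing we change at the outset: from B3LYP-D3(BJ)/def2-SVP to B3LYP-D3(BJ)/def2-TZVP//B3LYP-D3(BJ)/def2-SVP the barrier, counted from the reactant at its lowest located minimum, rises by 2.9 kcal/mol; both barriers are in electronic energy in the gas phase. Each remaining level changes the functional and the basis set at once. Our next entry on the board is this one: from B3LYP-D3(BJ)/def2-SVP to M06-2X/def2-TZVP//B3LYP-D3(BJ)/def2-SVP the barrier, counted from the reactant at its lowest located minimum, rises by 7.0 kcal/mol; both barriers are in electronic energy in the gas phase. We write the third shift beneath it: from B3LYP-D3(BJ)/def2-SVP to PBE0-D3(BJ)/def2-TZVP//B3LYP-D3(BJ)/def2-SVP the barrier, counted from the reactant at its lowest located minimum, rises by 4.1 kcal/mol; both barriers are in electronic energy in the gas phase. The fourth entry takes its own line: from B3LYP-D3(BJ)/def2-SVP to ωB97M-V/def2-TZVP//B3LYP-D3(BJ)/def2-SVP the barrier, counted from the reactant at its lowest located minimum, rises by 7.7 kcal/mol; both barriers are in electronic energy in the gas phase. The fifth closes the column: from B3LYP-D3(BJ)/def2-SVP to ωB97X-D/def2-TZVP//B3LYP-D3(BJ)/def2-SVP the barrier, counted from the reactant at its lowest located minimum, rises by 8.4 kcal/mol; both barriers are in electronic energy in the gas phase.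

Now we turn to the barriers themselves, in that same order of levels, with the geometry's own level at the head of the list. Keeping the structures of the saddle point and of the minima on both sides as B3LYP-D3(BJ)/def2-SVP gave them, the barrier in electronic energy above the reactant at its lowest located minimum in the gas phase is 19.7 kcal/mol at B3LYP-D3(BJ)/def2-SVP, 22.6 kcal/mol at B3LYP-D3(BJ)/def2-TZVP, 26.7 kcal/mol at M06-2X/def2-TZVP, 23.8 kcal/mol at PBE0-D3(BJ)/def2-TZVP, 27.4 kcal/mol at ωB97M-V/def2-TZVP and 28.1 kcal/mol at ωB97X-D/def2-TZVP.

Now we start a fresh column for the two sides of the equation, again in the same order. At the head of it we write a reaction energy that comes to 7.5 kcal/mol between the separate, relaxed molecules of the two sides, in electronic energy at B3LYP-D3(BJ)/def2-SVP in the gas phase. Beneath that entry goes a reaction energy that comes to 7.1 kcal/mol between the separate, relaxed molecules of the two sides, in electronic energy at B3LYP-D3(BJ)/def2-TZVP//B3LYP-D3(BJ)/def2-SVP in the gas phase. The third line carries a reaction energy that comes to 5.3 kcal/mol between the separate, relaxed molecules of the two sides, in electronic energy at M06-2X/def2-TZVP//B3LYP-D3(BJ)/def2-SVP in the gas phase. On the fourth line we put a reaction energy that comes to 10.5 kcal/mol between the separate, relaxed molecules of the two sides, in electronic energy at PBE0-D3(BJ)/def2-TZVP//B3LYP-D3(BJ)/def2-SVP in the gas phase. The fifth line has a reaction energy that comes to 6.5 kcal/mol between the separate, relaxed molecules of the two sides, in electronic energy at ωB97M-V/def2-TZVP//B3LYP-D3(BJ)/def2-SVP in the gas phase. The column ends with a reaction energy that comes to 7.3 kcal/mol between the separate, relaxed molecules of the two sides, in electronic energy at ωB97X-D/def2-TZVP//B3LYP-D3(BJ)/def2-SVP in the gas phase.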